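What can be read off the drawing before any calculation? Which atom carries what is the one thing here that needs no computing. The azide `Fc1cccc([N:4]=[N+:9]=[N-:8])c1` carries its fluorophenyl ring on N4, with N9 in the middle of the three nitrogens and N8 at the free end. The alkene `C/[CH:2]=[CH:1]\CC#N` has a methyl group on C2 and a cyanomethyl group on C1. Each alkene carbon therefore bears one substituent, and the cyano group stands one methylene away from the double bond.

Which atoms must meet? Two orientations are possible, and each has to be written out before anything can be said about it. Path 2 is drawn as `Fc1cccc([N:4]=[N+:9]=[N-:8])c1.C/[CH:2]=[CH:1]\CC#N>>C[C@@H:2]1[N:8]=[N:9][N:4](c2cccc(F)c2)[C@@H:1]1CC#N`. Here N4-C1 and N8-C2 form. N4 thus bonds to the carbon that carries the cyanomethyl group. Path 1 is drawn as `Fc1cccc([N:4]=[N+:9]=[N-:8])c1.C/[CH:2]=[CH:1]\CC#N>>C[C@@H:2]1[N:4](c2cccc(F)c2)[N:9]=[N:8][C@@H:1]1CC#N`. Here N4-C2 and N8-C1 form. N4 thus bonds to the carbon that carries the methyl group. The products are `C[C@@H:2]1[N:8]=[N:9][N:4](c2cccc(F)c2)[C@@H:1]1CC#N` from path 2 and `C[C@H:2]1[C@@H:1](CC#N)[N:8]=[N:9][N:4]1c1cccc(F)c1` from path 1, each a ring of five atoms as drawn. In both, C1-C2 drops to a single bond and N4-N9 drops to a single bond. The drawings alone give no energy for either orientation.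

What could be guessed from these structures by themselves? The forecaster mistook N8 for the nucleophilic end of the dipole and N4 for the electrophilic end, though in an azide the substituted nitrogen is the nucleophilic end and the terminal nitrogen the electrophilic end. It thought that the methyl group would make C2 slightly richer in electrons, which is probably mistaken, as a methyl group usually enriches the far alkene carbon, here C1. It argued that the cyanomethyl group would draw electron density from C1 through its methylene. From these premises the forecaster reasoned that N8 should prefer C1 and that N4 should prefer C2. The forecaster judged that the aryl-bearing N4 would bond more comfortably to the carbon with the smaller substituent, and it judged methyl smaller than cyanomethyl. The forecaster expected that path 1 would have the lower barrier, and it guessed a value for the gap between the two.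

Every energy from here on needs its convention: unless the sentence names something else, read every energy as electronic energy at ωB97M-V/def2-TZVP on geometries from B3LYP-D3(BJ)/def2-SVP in the gas phase and every barrier as measured from the separated molecules. On the direction of the gap, the blind forecast that path 1 would have the lower barrier holds: the barrier in electronic energy above the separated molecules at ωB97M-V/def2-TZVP//B3LYP-D3(BJ)/def2-SVP in the gas phase on path 2, 19.1 kcal/mol, is higher than that on path 1, 17.7 kcal/mol. The blind forecast of 1.5 kcal/mol for the gap by which path 1 would lie below the other, both barriers taken in electronic energy above the separated molecules at ωB97M-V/def2-TZVP//B3LYP-D3(BJ)/def2-SVP in the gas phase, came out 0.1 kcal/mol too large, which counts as a hit.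

Path 1 is favoured over path 2, of the paths computed. Between the two transition states, the barrier in electronic energy above the separated molecules at ωB97M-V/def2-TZVP//B3LYP-D3(BJ)/def2-SVP in the gas phase of path 1 lies 1.4 kcal/mol below that of path 2.

What do the two saddle points look like? At each transition state the reacting atoms form a ring of five atoms. Two things have to be known there, the distances and the bond orders, and the bond orders are of Wiberg's kind, in the IAO basis, at B3LYP-D3(BJ)/def2-SVP. Take path 2, where N4-C1 at the transition state of path 2, 2.18 Å, is longer than N8-C2, 2.08 Å. In terms of bond order, N4-C1 has made 32% of its change in bond order at the transition state of path 2, and N8-C2 has made 40% of its change in bond order.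

What does the same inspection give for path 1? N4-C2 at the transition state of path 1, 2.18 Å, is longer than N8-C1, 2.10 Å. In terms of bond order, N4-C2 has made 33% of its change in bond order at the transition state of path 1, and N8-C1 has made 39% of its change in bond order.

Where on the way from reactants to products do these structures stand? The transition state is early in both paths.

The two rings differ in where the methyl and cyanomethyl groups stand relative to the aryl-bearing nitrogen. Do their energies differ as well? The reaction energy in electronic energy between the separate, relaxed molecules of the two sides at ωB97M-V/def2-TZVP//B3LYP-D3(BJ)/def2-SVP in the gas phase on path 2, -32.2 kcal/mol, and that on path 1, -32.8 kcal/mol, are about the same.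

One more question concerns the method. What do the two barriers come to with the method that supplied the geometries? The barrier in electronic energy above the separated molecules at B3LYP-D3(BJ)/def2-SVP in the gas phase on path 2, 12.3 kcal/mol, is higher than that on path 1, 11.1 kcal/mol.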